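`[CH:6]#[CH:4].c1ccc(O[BH:3]Oc2ccccc2)cc1`

Two phenoxy groups and one hydrogen, H3, sit on the boron atom B3 in the step as drawn, `[CH:6]#[CH:4].c1ccc(O[BH:3]Oc2ccccc2)cc1>>c1ccc(O[B:3](Oc2ccccc2)[CH:6]=[CH2:4])cc1`. As drawn, from left to right, this step is a hydroboration of an alkyne by a free monomeric borane, boron and hydrogen adding to one side over four centres. The alkyne is ethyne: C6 and C4 are joined by a triple bond, and each carbon carries one hydrogen and no other substituent. Its two ends are alike as drawn, so the labels alone tell them apart. The borane is diphenoxyborane, in which each oxygen on B3 leads on to an unsubstituted benzene ring. The right-hand side holds one molecule, which contains every atom of both partners: a boron compound bearing the two phenoxy groups and a vinyl group. On that side two bonds are new. C6-B3 forms, joining the boron to one carbon of the former alkyne. C4-H3 forms at the other carbon. One bond is gone: B3-H3 breaks, and H3 passes from B3 to C4. C6-C4, a triple bond on the left, is drawn as a double bond on the right. C6 carries B3, C4 and its own hydrogen in the product. C4 is the methylene end of the vinyl group, bearing its own hydrogen and the former H3. Both levels are run on one set of geometries, from B3LYP-D3(BJ)/def2-SVP; a reaction energy is the difference between the separate, relaxed molecules of the two sides; all energies are electronic energies in the gas phase. This step's reaction energy reads -55.0 kcal/mol at B3LYP-D3(BJ)/def2-SVP and -50.5 kcal/mol at ωB97M-V/def2-TZVP; the shift is +4.5 kcal/mol. Within the class, over 155 counted steps, the same change of level shifts the reaction energy by +3.7 kcal/mol in the median, by +2.9 kcal/mol to +4.3 kcal/mol in eight of ten; among those counted, this step lies over that span. For a further step of this class, the reaction energy at ωB97M-V/def2-TZVP is estimated as the one at B3LYP-D3(BJ)/def2-SVP plus 3.7 kcal/mol, usually to within 0.8 kcal/mol, that span's farthest reach from its median; it is the shift's spread that the margin measures: how near either level comes to the true value is another matter. Worked on this step, -55.0 kcal/mol plus 3.7 kcal/mol makes -51.3 kcal/mol, where ωB97M-V/def2-TZVP gives -50.5 kcal/mol; the two values lie 0.8 kcal/mol apart, inside the margin; the rule aside, 4.5 kcal/mol separates the value at B3LYP-D3(BJ)/def2-SVP from the value at ωB97M-V/def2-TZVP; a step beyond the span's end nearer the median can still lie inside the margin, which is the span's longer side.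

How often such an estimate holds was counted on some computed cases of the class; for further cases it may hold less often.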